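On one side stands `C1C[N+:3]([O-:6])=[CH:5]C1`. Its ring holds five atoms: N3, C5 and three methylene groups. N3 carries O6 and a formal positive charge, O6 carries a formal negative charge, and a double bond joins N3 to C5. C5 bears one hydrogen and one ring methylene. On the other side stands `COC(=O)CC[C:4]#[CH:2]`. Its triple bond joins C2, which bears a hydrogen, to C4, which bears a chain of two methylene groups ending in the ester group.

Which new bonds can these two molecules make? C5 and O6 each need a bond to one alkyne carbon, and there are two ways to pair them. On the path called substituted carbon at oxygen, C5-C2 and O6-C4 form, as drawn in `C1C[N+:3]([O-:6])=[CH:5]C1.COC(=O)CC[C:4]#[CH:2]>>COC(=O)CC[C:4]1=[CH:2][C@H:5]2CCC[N:3]2[O:6]1`. On the path called substituted carbon at carbon, C5-C4 and O6-C2 form, and the product is `COC(=O)CC[C:4]1=[CH:2][O:6][N:3]2CCC[C@@H:5]12`. In both, C5-N3 drops to a single bond, C2-C4 drops from a triple to a double bond, and the reacting atoms form a ring of five atoms at the transition state.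

Which pairing should have the lower barrier? The forecaster reasoned that the chain on C4 would meet the ring at C5 if those two atoms bonded. It argued that placing C4 on the oxygen end would keep the substituent away from the ring. The forecaster thought that the filled orbital of the alkyne would be largest at C2 and that the empty orbital of its partner would be largest at C5. The forecaster reasoned that C5-C2 would then form most easily and that O6 would be left to bond C4. The forecaster expected that the substituted carbon at oxygen path would have the lower barrier. The forecaster judged that the gap would be moderate because the substituent was only an alkyl group.

Unless something else is named, barriers are counted from the separated molecules and given in electronic energy, in the gas phase, at ωB97M-V/def2-TZVP//B3LYP-D3(BJ)/def2-SVP. As for the two barriers, the blind forecast that the substituted carbon at oxygen path would have the lower barrier holds: the barrier in electronic energy above the separated molecules at ωB97M-V/def2-TZVP//B3LYP-D3(BJ)/def2-SVP in the gas phase on the substituted carbon at oxygen path, 10.4 kcal/mol, is lower than that on the substituted carbon at carbon path, 11.8 kcal/mol. The blind forecast of 2.5 kcal/mol for the gap by which the substituted carbon at oxygen path would lie below the other, both barriers taken in electronic energy above the separated molecules at ωB97M-V/def2-TZVP//B3LYP-D3(BJ)/def2-SVP in the gas phase, came out 1.1 kcal/mol too large, which counts as a hit.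

What do the two saddle points look like? By bond order is meant the Wiberg bond order in the IAO basis, at B3LYP-D3(BJ)/def2-SVP. One saddle point shows C5-C2 at 2.13 Å and O6-C4 at 2.16 Å at the transition state of the substituted carbon at oxygen path. The rival saddle point shows C5-C4 at 2.24 Å and O6-C2 at 2.03 Å at the transition state of the substituted carbon at carbon path.

Where does this leave the two paths? The barrier in electronic energy above the separated molecules at ωB97M-V/def2-TZVP//B3LYP-D3(BJ)/def2-SVP in the gas phase of the substituted carbon at carbon path lies 1.4 kcal/mol above that of the substituted carbon at oxygen path. The substituted carbon at oxygen path is favoured over the substituted carbon at carbon path, of the paths computed.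

What sets the two transition states apart? The first question is how far the forming bonds have come. The mean share of their change in bond order that the two forming bonds have made at the transition state of the substituted carbon at oxygen path, 32%, and that at the transition state of the substituted carbon at carbon path, 33%, are about the same. The transition state is early in both paths.

The balance between the two forming bonds is a separate question. The synchronicity at the transition state of the substituted carbon at carbon path, 1.00, is larger than that at the transition state of the substituted carbon at oxygen path, 0.86, and at the transition state of the substituted carbon at carbon path, C5-C4 and O6-C2 are about equally far along.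

Each path ends in its own ring, and the reaction energy comes next. The reaction energy in electronic energy between the separate, relaxed molecules of the two sides at ωB97M-V/def2-TZVP//B3LYP-D3(BJ)/def2-SVP in the gas phase on the substituted carbon at carbon path, -49.0 kcal/mol, is higher than that on the substituted carbon at oxygen path, -52.6 kcal/mol.

The barriers can be read once more at the level of the geometries. The barrier in electronic energy above the separated molecules at B3LYP-D3(BJ)/def2-SVP in the gas phase on the substituted carbon at carbon path, 6.3 kcal/mol, is higher than that on the substituted carbon at oxygen path, 3.9 kcal/mol.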